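In `C=[C:9](C)[N:8](C)[CH2:5][NH2:4]>>C[N:8]=[CH2:5].C=[C:9](C)[NH2:4]` the bond to make is C9-N4, and the bonds to break are N8-C9 and C5-N4. The bonds that change in this step: a carbon-nitrogen bond forms, two carbon-nitrogen bonds break and a carbon-nitrogen single bond becomes a double bond; the members of its class, steps that start from one molecule, drawn from a public data set and recomputed here, share this pattern. The class takes in which changing bonds share an atom and leaves out all else in a structure; in size the members go up to 10 non-hydrogen atoms.

Worth drawing out the reactant properly, so I can see what each reacting atom carries. `C=[C:9](C)[N:8](C)[CH2:5][NH2:4]` is one open-chain molecule with two nitrogen atoms, N8 and N4, linked through the methylene carbon C5. N8 is a tertiary amine nitrogen: its three neighbours are a methyl group, C5 and C9. C9 is an alkene carbon, bearing a methyl group and a double bond to a terminal methylene carbon, and N8 is its third neighbour. N4 is a primary amino nitrogen, with two hydrogens and C5 as its one carbon neighbour. C5 itself has two hydrogens and sits between the two nitrogens. Note for later: at the saddle point the reacting atoms C9, N8, C5 and N4 form a ring of four atoms. One molecule gives two. In `[CH2:5]=[N:8]C`, C5-N8 rises to a double bond, and N8 now bears just C5 and its methyl group. In `C=[C:9](C)[NH2:4]`, the new bond is C9-N4, and C9 now bears the amino group where N8 was.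

On geometries from B3LYP-D3(BJ)/def2-SVP throughout: electronic energies in the gas phase, with barriers from the minimum at the reactant end of the path. -1.7 kcal/mol: by so much this step's barrier moves from M06-2X/def2-TZVP, 72.4 kcal/mol, to ωB97M-V/def2-TZVP, 70.7 kcal/mol. The class's own record, 162 steps computed alike: a median move of -1.2 kcal/mol, eight of ten from -1.9 kcal/mol to -0.5 kcal/mol: this step lies inside that span. The barrier at M06-2X/def2-TZVP with the class's median added came within 0.7 kcal/mol of the barrier at ωB97M-V/def2-TZVP in eight of ten or more of these steps: allow for as much on a next step of the class. This step's own barriers, 72.4 kcal/mol at M06-2X/def2-TZVP and 70.7 kcal/mol at ωB97M-V/def2-TZVP, differ by 1.7 kcal/mol; with the median added the sum reads 71.2 kcal/mol and misses by 0.5 kcal/mol: within the allowance. This step belongs to the 162 steps counted.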